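`CC[C:6](C(=[OH+])[C:1](C)=[CH2:8])=[CH2:9]`

What does it cost to join C8 to C9 in this cation, and how close do the two atoms stand at the top of the climb?

I write the step down as drawn: `CC[C:6](C(=[OH+])[C:1](C)=[CH2:8])=[CH2:9]>>CC[C:6]1=C(O)[C+:1](C)[CH2:8][CH2:9]1`.

I read the left side now. A middle carbon carries the oxygen, and that oxygen holds a hydrogen and the formal positive charge. Two arms hang on the middle carbon. One arm is C1, which bears a methyl group and is double-bonded to the methylene end C8. The other arm is C6, which bears an ethyl group and is double-bonded to the methylene end C9.

Then the right side. A five-membered ring stands there, made of C6, the carbon with the hydroxyl group, C1, C8 and C9. The formal positive charge sits on C1, next to its methyl group. C6 keeps its ethyl group and has a double bond to the carbon with the hydroxyl group.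

As drawn, from left to right, this step is a Nazarov cyclisation.

I list the changes. C8-C9 forms. C8-C1 drops to a single bond. C6-C9 drops to a single bond. The bond from C6 to the middle carbon rises to a double bond, and the bond from the middle carbon to the oxygen drops to a single bond. Both ends of the new bond are methylene carbons, each with its own double bond to give up.

That leaves four questions. How long is the new bond at the saddle point? How far have the bonds travelled there? Does either methylene end take on charge? Where on the path does the saddle point lie?

I fix one convention now: the bond orders are of Wiberg's kind, in the IAO basis and the charges are IAO charges, at B3LYP-D3(BJ)/def2-SVP.

I start with the distance. The optimised structure has C8-C9 at 2.23 Å at the transition state, against C8-C9 at 1.53 Å at the product end of the path.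

Next, the bonds themselves. The new link stands at a bond order of 0.38 for C8-C9 at the transition state, and C8-C9 has covered 35% of the way to its product bond order. The two old double bonds show a bond order of 1.44 for C8-C1 and a bond order of 1.46 for C6-C9.

Now the charge, each atom beside its own starting value. The calculation shows C8 with a charge of -0.17 e at the reactant end of the path and C8 with a charge of -0.18 e at the transition state. Its partner has C9 with a charge of -0.18 e at the reactant end of the path and C9 with a charge of -0.19 e at the transition state.

I place the saddle point. The transition state is early, and the path runs in one stage.

I turn to the cost. Energies are given in electronic energy at ωB97M-V/def2-TZVP//B3LYP-D3(BJ)/def2-SVP in the gas phase, unless something else is named, and a barrier is counted from the reactant at its lowest located minimum.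

The calculation gives a barrier of 12.7 kcal/mol in electronic energy above the reactant at its lowest located minimum at ωB97M-V/def2-TZVP//B3LYP-D3(BJ)/def2-SVP in the gas phase.

Where does the step end? The ring on the right side comes with a reaction energy in electronic energy between the separate, relaxed molecules of the two sides at ωB97M-V/def2-TZVP//B3LYP-D3(BJ)/def2-SVP in the gas phase that comes to -21.3 kcal/mol.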